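`C[CH2:6][C:7](C)(C[C:1](O)=[O:3])[OH:4]`

Two bonds have to be made in this step, C6-C1 and O3-H4, and two have to be given up: C7-C6 breaks and O4-H4 breaks. The reactant `C[CH2:6][C:7](C)(C[C:1](O)=[O:3])[OH:4]` carries a hydroxyl group on C7, the carbon that also holds the ethyl group whose methylene is C6, and one methylene away from C7 stands the acid carbon C1 with its carbonyl oxygen O3. In the product `C[CH2:6][C:1](O)(C[C:7](C)=[O:4])[OH:3]` the ethyl group sits on C1, the former H4 sits on O3, and C7 is the carbon of a ketone. As drawn, C7-O4 rises to a double bond, while C1-O3 drops to a single bond. At the saddle point the reacting atoms form a ring of six atoms. The saddle point and the minima on both sides of it were optimised at B3LYP-D3(BJ)/def2-SVP; the other levels considered here are single points on those structures.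

What this case can show is limited to one matter. How high is the barrier for this exchange of an ethyl group and a hydrogen, and by how much does the number differ when the level is changed? A convention is needed at this point: what follows is electronic energy at B3LYP-D3(BJ)/def2-SVP in the gas phase wherever nothing else is named, with each barrier counted from the minimum at the reactant end of the path.

The shifts are taken before the barriers. With the dispersion term left out and the basis set kept, set against B3LYP-D3(BJ)/def2-SVP, B3LYP/def2-SVP//B3LYP-D3(BJ)/def2-SVP raises the barrier, counted from the minimum at the reactant end of the path, by 1.2 kcal/mol, both in electronic energy in the gas phase. For the next level, set against B3LYP-D3(BJ)/def2-SVP, M06-2X/def2-TZVP//B3LYP-D3(BJ)/def2-SVP raises the barrier, counted from the minimum at the reactant end of the path, by 6.8 kcal/mol, both in electronic energy in the gas phase. For the remaining level, set against B3LYP-D3(BJ)/def2-SVP, ωB97M-V/def2-TZVP//B3LYP-D3(BJ)/def2-SVP raises the barrier, counted from the minimum at the reactant end of the path, by 7.1 kcal/mol, both in electronic energy in the gas phase.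

The barriers themselves can then be placed side by side in the same order of levels: the barrier in electronic energy above the minimum at the reactant end of the path in the gas phase, always with the saddle point and the minima on both sides as optimised at B3LYP-D3(BJ)/def2-SVP, comes to 71.3 kcal/mol at B3LYP-D3(BJ)/def2-SVP, 72.5 kcal/mol at B3LYP/def2-SVP, 78.1 kcal/mol at M06-2X/def2-TZVP and 78.3 kcal/mol at ωB97M-V/def2-TZVP.

The reaction energies are a separate matter. At the geometry's own level the calculation yields a 13.4 kcal/mol reaction energy in electronic energy between the minima at the two ends of the path at B3LYP-D3(BJ)/def2-SVP in the gas phase. The single points return a 12.9 kcal/mol reaction energy in electronic energy between the minima at the two ends of the path at B3LYP/def2-SVP//B3LYP-D3(BJ)/def2-SVP in the gas phase and a 13.0 kcal/mol reaction energy in electronic energy between the minima at the two ends of the path at M06-2X/def2-TZVP//B3LYP-D3(BJ)/def2-SVP in the gas phase. The series closes with a 13.1 kcal/mol reaction energy in electronic energy between the minima at the two ends of the path at ωB97M-V/def2-TZVP//B3LYP-D3(BJ)/def2-SVP in the gas phase.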